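`C[NH:6][NH:5][NH:8][CH2:7]C`

A chain of three nitrogens runs through the reactant. N6 at one end carries a methyl group and the hydrogen H6. N5 in the middle carries one hydrogen. N8 at the other end carries one hydrogen and an ethyl group, joined through its methylene carbon C7, with a methyl group on the far side of C7. The reaction as drawn is `C[NH:6][NH:5][NH:8][CH2:7]C>>C[CH3:7].C/[N:6]=[NH+:5]/[NH-:8]`.

Which bonds have to change? C7-H6 forms, while C7-N8 and N6-H6 break, and N5-N6 rises to a double bond. The hydrogen that moves is the one on N6, at the far end of the chain from C7, and the hydrogen on N8 stays where it is. N5 also keeps its hydrogen, and both methyl groups are simply carried along. The ethyl group leaves as ethane, `C[CH3:7]`. What remains of the chain is `C/[N:6]=[NH+:5]/[NH-:8]`, drawn with a positive charge on N5 and a negative charge on N8. The atoms H6, N6, N5, N8 and C7 form a ring of five atoms at the transition state.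

How would this go, judged from the structures alone? The forecaster reasoned that this ring would be tight. It pictured a hydride-like transfer of H6 to C7. The forecaster thought that the electron pair of C7-N8 would stay on N8 and that C7 would develop cationic character. It reasoned that C7 would need enough electron deficiency to pull the hydrogen across. C7-N8 should therefore stretch ahead of the breaking of N6-H6. The forecaster concluded that the path would run in two stages. The forecaster argued that adjacent opposite charges would put the product uphill. The transition state should therefore be late and should resemble the product. The forecaster inferred a figure for the barrier from the tight ring, the heterolytic bond breaking and the charged product.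

Now for the path itself. What follows is electronic energy at B3LYP-D3(BJ)/def2-SVP in the gas phase wherever nothing else is named, with each barrier counted from the minimum at the reactant end of the path. The bond orders are of Wiberg's kind, in the IAO basis. Places on the path are given as shares of the stretch in which the bonds change.

Where do the atoms stand near the start of that stretch? The things to look at are the gap between C7 and H6 and the two bonds that must break. At 3% of the stretch of the path in which the bonds change the electronic energy at B3LYP-D3(BJ)/def2-SVP in the gas phase is 27.1 kcal/mol above the minimum at the reactant end of the path, with C7-H6 at 2.05 Å (bond order 0.02), C7-N8 at 1.76 Å (0.89), N6-H6 at 1.02 Å (0.89).

Where does the transition state lie? The transition state comes at 65% of the stretch of the path in which the bonds change. The blind forecast that the transition state would be late does not hold: judged by how far the bond changes have come, the transition state is central.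

How high is that saddle point? It defines a barrier in electronic energy above the minimum at the reactant end of the path at B3LYP-D3(BJ)/def2-SVP in the gas phase that comes to 59.8 kcal/mol. Beside it stands a barrier in electronic energy above the minimum at the reactant end of the path at ωB97M-V/def2-TZVP//B3LYP-D3(BJ)/def2-SVP in the gas phase that comes to 68.1 kcal/mol. The blind forecast of 58.0 kcal/mol for the barrier in electronic energy above the minimum at the reactant end of the path at B3LYP-D3(BJ)/def2-SVP in the gas phase came out 1.8 kcal/mol too low, which counts as a hit.

Do the bonds change together or one after the other? The place to begin is the saddle point, where the three bonds can be set against each other. At the transition state, C7-H6 is less advanced than C7-N8. C7-N8 is further along than N6-H6 at the transition state. The next thing to ask is where each bond reaches its midpoint across the whole stretch. C7-N8 is half changed at 59% of the stretch of the path in which the bonds change. C7-H6 is half changed at 71% of that stretch, and N6-H6 is half changed at 71% of that stretch. As to the sequence, the blind forecast that C7-N8 would change before N6-H6 along the path has the numbers leaning its way: they put C7-N8 ahead, though not by enough on every measure for a firm call. Regarding the shape of the path, the forecast that the path would run in two stages does not hold: along the path the bonds change in one stage.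

What has become of H6 once the saddle point is passed? The place to look is a point on the far side, with the same three bonds in view. At 75% of the stretch of the path in which the bonds change the electronic energy at B3LYP-D3(BJ)/def2-SVP in the gas phase is 51.9 kcal/mol above the minimum at the reactant end of the path, with C7-H6 at 1.30 Å (bond order 0.64), C7-N8 at 2.45 Å (0.17), N6-H6 at 1.42 Å (0.30).

The point at 75% of that stretch is not the path's end: its energy stands 42.0 kcal/mol above the minimum at the product end of the path. The calculation gives a reaction energy in electronic energy between the minima at the two ends of the path at B3LYP-D3(BJ)/def2-SVP in the gas phase that comes to 9.9 kcal/mol.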